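I start at the reactant end, with the anion `CCC[CH2:9][C:6](=O)[N-:4][Cl:3]`, and I read it atom by atom. C6 is the carbonyl carbon. It holds its oxygen by a double bond and has two single bonds besides, one to C9 and one to N4. C9 is the methylene carbon at the head of a chain of four carbons. N4 carries the negative charge, and it also carries Cl3. That is the whole cast. Now I write the step down: `CCC[CH2:9][C:6](=O)[N-:4][Cl:3]>>CCC[CH2:9][N:4]=[C:6]=O.[Cl-:3]`. The step drawn here, read from left to right, is a Hofmann rearrangement of an N-haloamide anion to an isocyanate and a halide ion.

I compare the two sides, atom by atom. C9 is bonded to C6 on the left and to N4 on the right. C9-N4 forms. C9-C6 breaks. N4-Cl3 breaks, and Cl3 leaves as a chloride ion. C6-N4 rises to a double bond, which gives C6 two double bonds, one to N4 and one to oxygen. The negative charge ends on Cl3. So one bond forms and two break, all under one drawn arrow. That much I can read off the drawing. The rest I cannot. I need heights and positions, and I fix my terms now. Unless something else is named, an energy here is an electronic energy at B3LYP-D3(BJ)/ma-def2-SVP (with p functions on hydrogen) in a conductor-like polarizable continuum model of water, and a barrier is counted from the minimum at the reactant end of the path; the geometries were optimised in that medium too. By bond order is meant the Wiberg bond order in the IAO basis.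

I take the path from its reactant end. Where does the transition state lie? The transition state is reached at 38% of the stretch of the path in which the bonds change. Now I look at C9-N4, C9-C6 and N4-Cl3: once 38% of the stretch of the path in which the bonds change lies behind, the electronic energy at B3LYP-D3(BJ)/ma-def2-SVP (with p functions on hydrogen) in a conductor-like polarizable continuum model of water has come to 14.1 kcal/mol above the minimum at the reactant end of the path; C9-N4 measures 2.09 Å (bond order 0.28), C9-C6 measures 1.71 Å (0.59), N4-Cl3 measures 2.47 Å (0.29). How high is the climb to that point? The calculation gives a 14.1 kcal/mol barrier in electronic energy above the minimum at the reactant end of the path at B3LYP-D3(BJ)/ma-def2-SVP (with p functions on hydrogen) in a conductor-like polarizable continuum model of water. Beside it stands a 20.7 kcal/mol barrier in electronic energy above the minimum at the reactant end of the path at ωB97M-V/def2-TZVP//B3LYP-D3(BJ)/ma-def2-SVP (with p functions on hydrogen) in a conductor-like polarizable continuum model of water.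

Is this transition state early or late? Early or late is judged here by the bond orders: on average the three forming and breaking bonds have come 44% of their way at the transition state (early under 40%, late over 60%), which makes it central; the place on the way, in per cent of the stretch, is a second measure. Which of the three bonds has come furthest at the transition state? At the transition state, N4-Cl3 is further along than C9-N4, and at the transition state, C9-C6 is less advanced than N4-Cl3.

Do the bonds change together or one after the other? Along the path N4-Cl3 changes before C9-N4, and along the path C9-C6 lags behind N4-Cl3. Bond by bond, N4-Cl3 has made half of its change by 30% of the stretch of the path in which the bonds change, C9-C6 has made half of its change by 45% of that stretch, and C9-N4 has made half of its change by 55% of that stretch. The path has a single stage.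

C9-N4 is the bond I watch now, with C9-C6 and N4-Cl3 beside it: once 77% of the stretch of the path in which the bonds change lies behind, the electronic energy at B3LYP-D3(BJ)/ma-def2-SVP (with p functions on hydrogen) in a conductor-like polarizable continuum model of water has come to 12.9 kcal/mol below the minimum at the reactant end of the path; C9-N4 measures 1.70 Å (bond order 0.74), C9-C6 measures 2.05 Å (0.13), N4-Cl3 measures 2.91 Å (0.01). At 77% of that stretch the path is not yet at its end: the energy there lies 32.7 kcal/mol above the minimum at the product end of the path. The whole step has a reaction energy in electronic energy between the minima at the two ends of the path at B3LYP-D3(BJ)/ma-def2-SVP (with p functions on hydrogen) in a conductor-like polarizable continuum model of water that comes to -45.6 kcal/mol. B3LYP-D3(BJ)/ma-def2-SVP puts this step's reaction energy too low: on the same geometries ωB97M-V/def2-TZVP gives -38.0 kcal/mol.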